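In `F[C:5]([CH:7]=[CH2:3])=[CH2:6].C[C:8](C=O)=[CH2:2]>>C[C@:8]1(C=O)[CH2:6][C:5](F)=[CH:7][CH2:3][CH2:2]1`, fluorine sits on C5, and C8 carries a methyl group and a formyl group. C5 is an inner carbon of the diene, next to its methylene end C6 and to C7, and C7 leads on to the second methylene end C3. C2 is the bare methylene partner of C8. C3-C2 and C6-C8 form, C7-C5 rises to a double bond, and C3-C7, C5-C6 and C2-C8 each drop to a single bond. The drawn product is a six-membered ring.

As drawn, from left to right, this step is a Diels-Alder reaction.

What might one foresee from these groups? The forecaster reasoned that the aldehyde group would pull electron density from the dienophile and make the addition possible. It reasoned that the fluorine on C5 would donate weakly and keep the diene a reasonable partner. The forecaster expected the quaternary carbon forming at C8 to cost energy in the transition state. The methyl group on C8 should also leave that carbon less electron-poor. The forecaster judged the placing of fluorine and aldehyde to be somewhat mismatched for the two ends. For the overall energy, the forecaster reasoned that trading three pi bonds for two sigma bonds and a new pi bond would release a great deal of energy. It expected the quaternary centre and some lost conjugation in the aldehyde to take a little of that back.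

How high is the saddle point? Here the level is ωB97M-V/def2-TZVP//B3LYP-D3(BJ)/def2-SVP in the gas phase, energies are told in electronic energy and a barrier is measured from the separated molecules, save where something else is named. The calculation arrives at a barrier of 20.8 kcal/mol in electronic energy above the separated molecules at ωB97M-V/def2-TZVP//B3LYP-D3(BJ)/def2-SVP in the gas phase. The blind forecast of 23.0 kcal/mol for the barrier in electronic energy above the separated molecules at ωB97M-V/def2-TZVP//B3LYP-D3(BJ)/def2-SVP in the gas phase came out 2.2 kcal/mol too high.

What does the kind of energy do to that figure? With zero-point energy counted in, the computed value is a barrier of 22.4 kcal/mol in electronic energy with zero-point energy above the separated molecules at ωB97M-V/def2-TZVP//B3LYP-D3(BJ)/def2-SVP in the gas phase. Enthalpy brings a barrier of 21.6 kcal/mol in enthalpy above the separated molecules at ωB97M-V/def2-TZVP//B3LYP-D3(BJ)/def2-SVP in the gas phase. Free energy comes next, with a barrier of 35.5 kcal/mol in free energy (harmonic, 1 atm) above the separated molecules at ωB97M-V/def2-TZVP//B3LYP-D3(BJ)/def2-SVP in the gas phase. The treatment of low modes gives a barrier of 35.9 kcal/mol in free energy (low modes after Grimme, 1 atm) above the separated molecules at ωB97M-V/def2-TZVP//B3LYP-D3(BJ)/def2-SVP in the gas phase.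

The standard state of a free energy for dissolved species is the reference concentration at which each species is counted, a molar concentration in place of a gas pressure. On that footing the harmonic treatment yields a barrier of 33.6 kcal/mol in free energy (harmonic, 1 M) above the separated molecules at ωB97M-V/def2-TZVP//B3LYP-D3(BJ)/def2-SVP in the gas phase. The low-mode treatment then stands at a barrier of 34.0 kcal/mol in free energy (low modes after Grimme, 1 M) above the separated molecules at ωB97M-V/def2-TZVP//B3LYP-D3(BJ)/def2-SVP in the gas phase.

And the level of theory? Level after level on the same structures (the saddle point and the minima on both sides, from B3LYP-D3(BJ)/def2-SVP), the barrier in electronic energy above the separated molecules in the gas phase reads 13.5 kcal/mol at B3LYP-D3(BJ)/def2-SVP, 22.4 kcal/mol at B3LYP/6-31G(d), 11.6 kcal/mol at PBE0-D3(BJ)/def2-SVP and 20.8 kcal/mol at ωB97M-V/def2-TZVP. Two of these can be set against the level that supplied the geometries. With B3LYP-D3(BJ)/def2-SVP as the reference, B3LYP/6-31G(d)//B3LYP-D3(BJ)/def2-SVP gives a barrier, counted from the separated molecules, that is 8.9 kcal/mol higher, in electronic energy in the gas phase. With B3LYP-D3(BJ)/def2-SVP as the reference, PBE0-D3(BJ)/def2-SVP//B3LYP-D3(BJ)/def2-SVP gives a barrier, counted from the separated molecules, that is 1.9 kcal/mol lower, in electronic energy in the gas phase.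

Where does the step lead? The path ends with a reaction energy that comes to -45.1 kcal/mol in electronic energy between the minima at the two ends of the path at ωB97M-V/def2-TZVP//B3LYP-D3(BJ)/def2-SVP in the gas phase. The geometry's own level has a reaction energy that comes to -42.4 kcal/mol in electronic energy between the minima at the two ends of the path at B3LYP-D3(BJ)/def2-SVP in the gas phase. The separated partners give a reaction energy that comes to -43.3 kcal/mol in electronic energy between the separate, relaxed molecules of the two sides at ωB97M-V/def2-TZVP//B3LYP-D3(BJ)/def2-SVP in the gas phase. On the reaction energy, the blind forecast of -36.0 kcal/mol for the reaction energy in electronic energy between the separate, relaxed molecules of the two sides at ωB97M-V/def2-TZVP//B3LYP-D3(BJ)/def2-SVP in the gas phase came out 7.3 kcal/mol too high.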